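`CCC(=O)[C@H:2]1[CH:5]=[CH:6][O:3]1>>CCC(=O)/[CH:2]=[CH:5]/[CH:6]=[O:3]`

`C[Si](C)(C)[C@H:2]1[CH:5]=[CH:6][O:3]1>>C[Si](C)(C)/[CH:2]=[CH:5]/[CH:6]=[O:3]`

Each of the two reactions drawn here, read from left to right, is a four-electron ring opening of a 2H-oxete.

The single change between the two structures is the group on C2: the propanoyl member carries a propanoyl group there, bound through its carbonyl carbon, and the trimethylsilyl member carries a trimethylsilyl group, bound through silicon. Apart from that group, each molecule is the same unsaturated four-membered ring of three carbons and one oxygen. In both rings O3 is bonded to C2 and C6, C5 and C6 share the double bond, and C2 also bears one hydrogen. In both members O3-C2 breaks, and no bond forms between atoms that were apart. In the same step C5-C2 rises to a double bond, O3-C6 rises to a double bond, and C6-C5 drops to a single bond. The changed group thus stands directly on an atom that loses a bond. Each product is an open chain with a trans double bond between C2 and C5 and an aldehyde group at C6; the propanoyl member's product keeps its ketone carbonyl on C2, the trimethylsilyl member's product its silicon on C2.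

A barrier means, for both members, the height above the reactant at its lowest located minimum; every barrier below is an electronic energy at B3LYP-D3(BJ)/def2-SVP; which barrier is the lower is said only for gaps over 1.0 kcal/mol; both media use one set of geometries, optimised in the gas phase.

In the gas phase, the propanoyl member has a barrier of 26.3 kcal/mol and the trimethylsilyl member one of 25.4 kcal/mol; the gap, 0.9 kcal/mol, is too close to call.

The propanoyl member comes to a barrier of 26.1 kcal/mol in a conductor-like polarizable continuum model of toluene, the trimethylsilyl member to one of 24.7 kcal/mol; between the two lies a gap of 1.4 kcal/mol, the trimethylsilyl member being the lower.

Between the gas phase and the conductor-like model of toluene the two barriers move by -0.2 kcal/mol (the propanoyl member) and -0.7 kcal/mol (the trimethylsilyl member); the gap between the two, counted as the trimethylsilyl member's barrier less the propanoyl member's, changes from -0.9 kcal/mol to -1.4 kcal/mol, by 0.5 kcal/mol.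

With 368 pairs of 264 reactions of this class counted, a single barrier moves by a median of 1.0 kcal/mol, the gap of a pair by a median of 0.2 kcal/mol, signs left aside; eight of ten gaps stay within 0.5 kcal/mol; where the gap is called in the gas phase, in 296 pairs, the order holds in the conductor-like model of toluene in 289, turns in none and is too close to call in 7; this pair is among those counted.

Where a further pair of the class comes in, the gap in the conductor-like model of toluene is usually found within 0.5 kcal/mol of the gap in the gas phase; a single barrier is another matter: its median move, 1.0 kcal/mol, is at least twice the gap's, 0.2 kcal/mol; the 0.5 kcal/mol comes from the spread of the gaps' moves and says nothing of the error of the continuum model.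

For this pair the gap's move is 0.5 kcal/mol: within the 0.5 kcal/mol that covers eight cases of ten; in the gas phase the two are too close to call; in the conductor-like model of toluene the trimethylsilyl member has the lower barrier.

How often such an estimate holds was counted on some computed cases of the class; for further cases it may hold less often.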